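`C[C:5](C)=[CH:4][CH:7]=[O:8].CO[CH:3]=[CH2:2]`

C5 carries two methyl groups and is joined by a double bond to C4, which is bonded to the carbonyl carbon C7; in the second molecule a methoxy group sits on C3, and C2 is a bare methylene end. The reaction as drawn is `C[C:5](C)=[CH:4][CH:7]=[O:8].CO[CH:3]=[CH2:2]>>CO[C@@H:3]1[O:8][CH:7]=[CH:4][C:5](C)(C)[CH2:2]1`. As drawn, from left to right, this step is a hetero-Diels-Alder reaction of a heterodiene with an alkene. The bonds C5-C2 and O8-C3 form. C4-C7 rises to a double bond, while C5-C4, C7-O8 and C2-C3 each drop to a single bond. At the transition state the reacting atoms form a ring of six atoms, in the endo form.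

The forecaster reasoned that pairing the enol ether with the enal should narrow the frontier-orbital gap, which would ease the step. The forecaster expected the two methyl groups on C5 to add to the barrier, because bonding there would create a quaternary centre. It reasoned that these methyl groups should also blunt the energy released. The forecaster thought that trading a carbonyl pi bond for a carbon-oxygen single bond would make the step less downhill than an all-carbon analogue. The forecaster judged that the step should stay clearly downhill because two pi bonds would become two sigma bonds.

For the energies that come next, unless the sentence names something else, read every energy as electronic energy at ωB97M-V/def2-TZVP on geometries from B3LYP-D3(BJ)/def2-SVP in the gas phase and every barrier as measured from the separated molecules. The calculation finds a 21.4 kcal/mol barrier in electronic energy above the separated molecules at ωB97M-V/def2-TZVP//B3LYP-D3(BJ)/def2-SVP in the gas phase. On the height of this climb, the blind forecast of 25.0 kcal/mol for the barrier in electronic energy above the separated molecules at ωB97M-V/def2-TZVP//B3LYP-D3(BJ)/def2-SVP in the gas phase lies 3.6 kcal/mol over the calculated value.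

Next in line stands a 23.1 kcal/mol barrier in electronic energy with zero-point energy above the separated molecules at ωB97M-V/def2-TZVP//B3LYP-D3(BJ)/def2-SVP in the gas phase. The enthalpy of activation is the heat content of the saddle point minus that of the separated molecules, with zero-point and thermal motion included. The enthalpy column brings a 22.1 kcal/mol barrier in enthalpy above the separated molecules at ωB97M-V/def2-TZVP//B3LYP-D3(BJ)/def2-SVP in the gas phase. Free energy gives a 36.9 kcal/mol barrier in free energy (harmonic, 1 atm) above the separated molecules at ωB97M-V/def2-TZVP//B3LYP-D3(BJ)/def2-SVP in the gas phase. Treating the low modes after Grimme gives a 37.0 kcal/mol barrier in free energy (low modes after Grimme, 1 atm) above the separated molecules at ωB97M-V/def2-TZVP//B3LYP-D3(BJ)/def2-SVP in the gas phase. A change of standard state leads to a 35.0 kcal/mol barrier in free energy (harmonic, 1 M) above the separated molecules at ωB97M-V/def2-TZVP//B3LYP-D3(BJ)/def2-SVP in the gas phase. With the low modes treated after Grimme once more, the value is a 35.1 kcal/mol barrier in free energy (low modes after Grimme, 1 M) above the separated molecules at ωB97M-V/def2-TZVP//B3LYP-D3(BJ)/def2-SVP in the gas phase.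

Turning to the level of theory, keeping the structures of the saddle point and of the minima on both sides as B3LYP-D3(BJ)/def2-SVP gave them, the barrier in electronic energy above the separated molecules in the gas phase is 16.1 kcal/mol at B3LYP-D3(BJ)/def2-SVP, 21.3 kcal/mol at M06-2X/def2-TZVP, 17.3 kcal/mol at PBE0-D3(BJ)/def2-TZVP, 22.7 kcal/mol at ωB97X-D/def2-TZVP and 21.4 kcal/mol at ωB97M-V/def2-TZVP. Taken one at a time, from B3LYP-D3(BJ)/def2-SVP to M06-2X/def2-TZVP//B3LYP-D3(BJ)/def2-SVP the barrier, counted from the separated molecules, rises by 5.2 kcal/mol; both barriers are in electronic energy in the gas phase. In the same comparison, from B3LYP-D3(BJ)/def2-SVP to PBE0-D3(BJ)/def2-TZVP//B3LYP-D3(BJ)/def2-SVP the barrier, counted from the separated molecules, rises by 1.2 kcal/mol; both barriers are in electronic energy in the gas phase. Last, from B3LYP-D3(BJ)/def2-SVP to ωB97X-D/def2-TZVP//B3LYP-D3(BJ)/def2-SVP the barrier, counted from the separated molecules, rises by 6.6 kcal/mol; both barriers are in electronic energy in the gas phase.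

The path closes with a reaction energy of -28.7 kcal/mol in electronic energy between the minima at the two ends of the path at ωB97M-V/def2-TZVP//B3LYP-D3(BJ)/def2-SVP in the gas phase. The same path shows a reaction energy of -24.2 kcal/mol in electronic energy between the minima at the two ends of the path at B3LYP-D3(BJ)/def2-SVP in the gas phase. The step carries a reaction energy of -31.5 kcal/mol in electronic energy between the separate, relaxed molecules of the two sides at ωB97M-V/def2-TZVP//B3LYP-D3(BJ)/def2-SVP in the gas phase. The blind forecast of -26.0 kcal/mol for the reaction energy in electronic energy between the separate, relaxed molecules of the two sides at ωB97M-V/def2-TZVP//B3LYP-D3(BJ)/def2-SVP in the gas phase lies 5.5 kcal/mol over the calculated value.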